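`CCC[C:9]1=[CH:6][CH2:2][S:5](=O)(=O)[C:1]1(C)C`

Start with the bonds: C2-S5 and C1-S5 have to break in `CCC[C:9]1=[CH:6][CH2:2][S:5](=O)(=O)[C:1]1(C)C>>CCC[C:9]([CH:6]=[CH2:2])=[C:1](C)C.O=[S:5]=O`. As drawn, from left to right, this step is a cheletropic loss of sulfur dioxide from a 3-sulfolene to a diene. The reactant `CCC[C:9]1=[CH:6][CH2:2][S:5](=O)(=O)[C:1]1(C)C` is a five-membered ring. Going round it, S5 carries two oxygens and is bonded to the methylene carbon C2 on one side and to C1 on the other. C1 bears two methyl groups and is joined to C9. C9 bears the propyl chain and is double-bonded to C6, and C6 is bonded to C2. Both carbon-sulfur bonds are ring bonds, so breaking them opens the ring and frees S5.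

The carbon skeleton changes as well: C2-C6 rises to a double bond, C9-C1 rises to a double bond, and C6-C9 drops to a single bond. The atoms C2, C6, C9 and C1 make up the open chain of the diene `[CH2:2]=[CH:6][C:9](CCC)=[C:1](C)C`, with the propyl chain still on C9 and the two methyl groups still on C1. S5 leaves with its two oxygens as sulfur dioxide, `O=[S:5]=O`. As drawn, the ring has one carbon-carbon double bond and the open chain has two. No new bond to S5 is drawn, and no hydrogen moves from one atom to another.

Anyone can list these changes from the drawing, yet the drawing gives no height and no place on the path. For the energies, unless something else is named, barriers are counted from the minimum at the reactant end of the path and given in electronic energy, in the gas phase, at B3LYP-D3(BJ)/def2-SVP. For the bonds, the bond orders are of Wiberg's kind, in the IAO basis.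

In the calculation, the atoms to watch on the climb are C2, C1 and S5, and at 25% of the stretch of the path in which the bonds change, the electronic energy at B3LYP-D3(BJ)/def2-SVP in the gas phase is 16.3 kcal/mol above the minimum at the reactant end of the path, with C2-S5 at 2.14 Å (bond order 0.54), C1-S5 at 2.05 Å (0.56). Where on the path does the transition state lie? The transition state lies at 48% of the stretch of the path in which the bonds change. How far have C2-S5 and C1-S5 changed at that point? At the transition state the two breaking bonds stand, on average, at 57% of their change in bond order; under 40% counts as early and over 60% as late, so it is central; the per cent of the stretch measures something else, the place on the way. How high is the climb to that point? The calculation gives a 22.2 kcal/mol barrier at B3LYP-D3(BJ)/def2-SVP in the gas phase, in electronic energy, above the minimum at the reactant end of the path. Beside it stands a 36.9 kcal/mol barrier at ωB97M-V/def2-TZVP//B3LYP-D3(BJ)/def2-SVP in the gas phase, in electronic energy, above the minimum at the reactant end of the path. The path runs in one stage.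

On the product side of the saddle point, look again at S5 with C2 and C1: at 76% of the stretch of the path in which the bonds change, the electronic energy at B3LYP-D3(BJ)/def2-SVP in the gas phase is 16.8 kcal/mol above the minimum at the reactant end of the path, with C2-S5 at 2.74 Å (bond order 0.09), C1-S5 at 2.53 Å (0.16). The point at 76% of that stretch is not the path's end: its energy stands 15.1 kcal/mol above the minimum at the product end of the path. The calculation gives a reaction energy of 1.7 kcal/mol at B3LYP-D3(BJ)/def2-SVP in the gas phase, in electronic energy, between the minima at the two ends of the path. On the same geometries the more reliable ωB97M-V/def2-TZVP gives this step a reaction energy of +15.7 kcal/mol.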